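`C[C:4](C)([CH2:3]CC#N)[N+:1](C)(C)[O-:2]>>C[C:4](C)=[CH:3]CC#N.C[N:1](C)[OH:2]`

`C[C:4](C)([CH2:3]C1CC1)[N+:1](C)(C)[O-:2]>>C[C:4](C)=[CH:3]C1CC1.C[N:1](C)[OH:2]`

Read from left to right, both reactions drawn here are of one class: each is a Cope elimination.

The cyanomethyl member and the cyclopropyl member share the same reacting core. Each starts as an amine oxide: N1 carries a formal plus charge, two methyl groups and O2, which carries a formal minus charge. N1 is also bonded to C4, a carbon with two methyl groups of its own. C4 is bonded to C3, a carbon with two hydrogens, and one of these is H3. In both reactions H3-O2 forms, while H3-C3 and C4-N1 break. C3-C4 rises to a double bond.

The one group that changes sits directly on C3, an atom that loses its bond to H3. In the cyanomethyl member that group is a methylene carrying a cyano group. In the cyclopropyl member it is a three-membered carbon ring, attached through one ring carbon.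

Each reaction gives two products. One is the same in both: a neutral hydroxylamine, with two methyl groups on N1 and the former H3 now on O2. The other is an alkene with two methyl groups on C4, one hydrogen on C3, and the member's own group on C3.

The two barriers have the same kind of zero: the reactant at its lowest located minimum; each structure is optimised at B3LYP-D3(BJ)/def2-SVP, and the harmonic frequencies are computed on it at the same level; gaps of 1.0 kcal/mol or less are left uncalled; all barriers here come from one level, B3LYP-D3(BJ)/def2-SVP, in the gas phase; zero-point-corrected means that the zero-point energy of the harmonic vibrations is added to the electronic energy.

The cyanomethyl member's barrier stands at 15.5 kcal/mol and the cyclopropyl member's at 14.0 kcal/mol in electronic energy; between the two lies a gap of 1.5 kcal/mol, the cyclopropyl member being the lower.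

In the zero-point-corrected energy the calculation gives 11.5 kcal/mol for the cyanomethyl member and 10.1 kcal/mol for the cyclopropyl member; the cyclopropyl member's is the lower by 1.4 kcal/mol.

With the change of the kind of energy the cyanomethyl member's barrier moves by -4.0 kcal/mol and the cyclopropyl member's by -3.9 kcal/mol; the cyclopropyl member's barrier less the cyanomethyl member's makes a gap of -1.5 kcal/mol before the change and of -1.4 kcal/mol after, a move of 0.1 kcal/mol.

For the 65 pairs counted in this class, which 82 reactions make up, the same change of the kind of energy moves a barrier by 4.3 kcal/mol in the median and a pair's gap by 0.4 kcal/mol, sizes without sign; eight of ten gaps move by 0.7 kcal/mol or less; the order that is called in electronic energy, in 57 pairs, stands in the zero-point-corrected energy in 56, is turned round in none and is too close to call in 1; the class's count takes in this pair too.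

Should a further pair of this class come up, what the gap is in electronic energy serves as the estimate in the zero-point-corrected energy, and eight of ten stay within 0.7 kcal/mol of that; against a gap's 0.4 kcal/mol, a barrier's own median move is 4.3 kcal/mol: twice as much or more; these numbers are on the change of the kind of energy alone, not on how true the harmonic treatment is.

The gap of this pair moves by 0.1 kcal/mol, which lies within the 0.7 kcal/mol that covers eight cases of ten; the pair's order holds: the cyclopropyl member has the lower barrier in electronic energy and in the zero-point-corrected energy.

How often such an estimate holds was counted on some computed cases of the class; for further cases it may hold less often.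

Outside that comparison, on the same geometries, the more reliable ωB97M-V/def2-TZVP gives electronic barriers of 25.7 kcal/mol for the cyanomethyl member and 25.1 kcal/mol for the cyclopropyl member.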